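Two bonds have to break in `CCC(=O)[C:3]1=[C:9](C(=O)OC)[C@@H:1]2CC[C@H:6]1[C:4]2=[O:5]>>CCC(=O)[C:3]1=[CH:6]CC[CH:1]=[C:9]1C(=O)OC.[C-:4]#[O+:5]`: C1-C4 and C6-C4. As drawn, from left to right, this step is a cheletropic loss of carbon monoxide from a cyclic ketone to a diene.

I start with the left side of the drawing. The reactant is a six-membered carbon ring with a one-carbon bridge across it, and that bridge is a ketone. C4 is the bridging carbon, O5 is its oxygen, and C1 and C6 are the two ring carbons that hold it. The ring double bond runs between C3 and C9. The ester group stands on C9, and the ethyl ketone side chain stands on C3. In the product ring, C1-C9 rises to a double bond, C3-C6 rises to a double bond, and C9-C3 drops to a single bond. The ester group and the side chain stay on their carbons, and C4 leaves with O5 as carbon monoxide, with C4-O5 rising to a triple bond.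

A chemist planning around this step wants one number for its barrier, but one saddle point can be quoted in several ways. How high is the barrier? From which point is it counted? How far does the number move with the method, and with a surrounding solvent?

Unless the sentence names something else, read every energy as electronic energy at ωB97M-V/def2-TZVP on geometries from B3LYP-D3(BJ)/def2-SVP in the gas phase and every barrier as measured from the reactant at its lowest located minimum. On that footing, the step has a 37.4 kcal/mol barrier above the reactant at its lowest located minimum, in electronic energy at ωB97M-V/def2-TZVP//B3LYP-D3(BJ)/def2-SVP in the gas phase.

Now take the starting point. Only one molecule goes in here, so there are no two partners to count from. The path itself has a minimum on its reactant side. The same saddle point has a 37.4 kcal/mol barrier above the minimum at the reactant end of the path, in electronic energy at ωB97M-V/def2-TZVP//B3LYP-D3(BJ)/def2-SVP in the gas phase.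

Next, hold the structures and change the method used for the energy. What does each method give? One set of structures, the saddle point and the minima on both sides as optimised at B3LYP-D3(BJ)/def2-SVP, gives a barrier in electronic energy above the reactant at its lowest located minimum in the gas phase of 34.7 kcal/mol at B3LYP-D3(BJ)/def2-SVP, 34.7 kcal/mol at B3LYP/6-31G(d), 38.9 kcal/mol at PBE0-D3(BJ)/def2-TZVP and 37.4 kcal/mol at ωB97M-V/def2-TZVP.

Two comparisons start from the method that produced the geometries. Going from B3LYP-D3(BJ)/def2-SVP to B3LYP/6-31G(d)//B3LYP-D3(BJ)/def2-SVP, in electronic energy in the gas phase, moves the barrier, counted from the reactant at its lowest located minimum, by 0.0 kcal/mol: the two values count as about the same. Next, going from B3LYP-D3(BJ)/def2-SVP to PBE0-D3(BJ)/def2-TZVP//B3LYP-D3(BJ)/def2-SVP, in electronic energy in the gas phase, raises the barrier, counted from the reactant at its lowest located minimum, by 4.2 kcal/mol.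

The medium comes last, with two solvents and two continuum models for each. With the first solvent, going from the gas phase to a conductor-like polarizable continuum model of acetonitrile at B3LYP-D3(BJ)/def2-SVP, in electronic energy, moves the barrier, counted from the reactant at its lowest located minimum, by 0.1 kcal/mol: the two values count as about the same. With its second model, going from the gas phase to the SMD (solvation model based on density) continuum model of acetonitrile at B3LYP-D3(BJ)/def2-SVP, in electronic energy, raises the barrier, counted from the reactant at its lowest located minimum, by 1.2 kcal/mol. With the other solvent, going from the gas phase to a conductor-like polarizable continuum model of toluene at B3LYP-D3(BJ)/def2-SVP, in electronic energy, moves the barrier, counted from the reactant at its lowest located minimum, by 0.1 kcal/mol: the two values count as about the same. With its second model, going from the gas phase to the SMD (solvation model based on density) continuum model of toluene at B3LYP-D3(BJ)/def2-SVP, in electronic energy, raises the barrier, counted from the reactant at its lowest located minimum, by 1.4 kcal/mol.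

Where does the step lead? The step shows a 7.0 kcal/mol reaction energy between the minima at the two ends of the path, in electronic energy at B3LYP-D3(BJ)/def2-SVP in the gas phase. It also shows a 4.6 kcal/mol reaction energy between the minima at the two ends of the path, in electronic energy at ωB97M-V/def2-TZVP//B3LYP-D3(BJ)/def2-SVP in the gas phase.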